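Stand with me at the reactant end of the path, where every bond is still as drawn. You have two molecules. One is `[CH:3]#[N+:5][CH2-:6]`, a chain of three heavy atoms: the carbon C3 at one end, the nitrogen N5 in the middle with a formal positive charge, and the methylene carbon C6 at the other end with a formal negative charge. The other is `CO/[CH:7]=[CH:2]/C=O`, an alkene whose carbon C7 carries a methoxy group and whose carbon C2 carries an aldehyde group.

Now look at what they become: `CO[C@H:7]1[CH:3]=[N:5][CH2:6][C@@H:2]1C=O`. What has to happen to the bonds? Two new bonds form. C3-C7 forms between the end carbon of the three-atom chain and the alkene carbon with the methoxy group. C6-C2 forms between the methylene carbon and the alkene carbon with the aldehyde group. With both in place the product holds a ring of five atoms. In the drawing, C7-C2 drops to a single bond, C3-N5 drops from a triple to a double bond, and the methoxy and aldehyde groups end up on neighbouring ring carbons. In the calculated transition state, the aldehyde's carbonyl group is turned s-trans to the reacting C7-C2 double bond.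

That is all the drawings tell you. What stays open? Where on the path does the transition state lie? How long are the two forming bonds there? Do the bonds change in one go or in separate stages? And how high is the climb?

Two conventions are needed before we walk. For the energies, the level is B3LYP-D3(BJ)/def2-SVP in the gas phase and the energies are given in electronic energy, unless something else is named; a barrier is counted from the complex of the two partners. For the bonds, the bond orders are of Wiberg's kind, in the IAO basis and the charges are IAO charges.

Start at the near end of the stretch and look at the two gaps between the partners, from C3 to C7 and from C6 to C2. How wide are they, and what does the energy say there? In the computed path, 2% into the stretch of the path in which the bonds change, the electronic energy at B3LYP-D3(BJ)/def2-SVP in the gas phase stands at 7.7 kcal/mol above the complex of the two partners; C3-C7 is 2.66 Å long (bond order 0.07), C6-C2 is 2.89 Å long (0.03).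

Keep your eyes on the same two gaps as you move on, and watch for the top of the energy profile. Where is it? The calculation finds that the transition state lies at 36% of the stretch of the path in which the bonds change. Look at the molecule at that very place: 36% into the stretch of the path in which the bonds change, the electronic energy at B3LYP-D3(BJ)/def2-SVP in the gas phase stands at 14.1 kcal/mol above the complex of the two partners; C3-C7 is 2.21 Å long (bond order 0.34), C6-C2 is 2.56 Å long (0.20). How is such a place to be classed? Here judged by how far the bond changes have come, the transition state is early.

Next, ask about each forming bond on its own. For the bond at the methoxy-bearing carbon, C3-C7 is half changed at 46% of the stretch of the path in which the bonds change. For the bond at the aldehyde-bearing carbon, C6-C2 is half changed at 59% of that stretch. And the stages? In the computed profile along the path the bonds change in one stage.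

That leaves the height of the climb. The path's own top corresponds to a barrier of 14.1 kcal/mol in electronic energy above the complex of the two partners at B3LYP-D3(BJ)/def2-SVP in the gas phase. Does a second method on the same geometries give you another figure? A single-point energy yields a barrier of 13.9 kcal/mol in electronic energy above the complex of the two partners at ωB97M-V/def2-TZVP//B3LYP-D3(BJ)/def2-SVP in the gas phase.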